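An ethyl group hopping from one ring nitrogen to its neighbour: that is what the forecaster thought on seeing the structures. I start there too, with what is drawn.

The reactant is `C[CH2:5][n:7]1[nH][n:1]1O`. A ring of three nitrogens. N7 bears the ethyl group through C5. N1 bears the hydroxyl group. The remaining ring nitrogen bears a hydrogen. The product is `C[CH2:5][N@+:1]1(O)N[N-:7]1`. The ring is still there. The ethyl group now stands on N1, next to the hydroxyl group. N1 is drawn with a positive formal charge, N7 with a negative one. Two bonds change. C5-N1 forms. C5-N7 breaks. N1 and N7 are direct neighbours in the ring, so the carbon moves across one edge of it.

Now the forecast, before any number. The forecaster pictured C5 bridging that edge, partly bonded to both nitrogens. It reasoned that both contacts would be stretched beyond ordinary single bonds. The forecaster expected the new contact to be the shorter of the two. Its ground was the product. The forecaster judged that separated charges without a surrounding medium should cost much energy. It inferred that the saddle point should therefore lie late and lean toward N1. For the barrier the forecaster argued from two costs. An alkyl shift between two heteroatoms would be costly in itself, it thought, and the climb to the product should come on top. The forecaster also thought that the hydroxyl group would make N1 a poor place for the carbon to land. It expected the tight ring to align the nitrogen lone pairs poorly with the developing bonds. From these thoughts it guessed a value for the barrier.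

I go to the geometry. I take the forming bond as my starting question: how long is it where the energy peaks? The optimised saddle point has C5-N1 measuring 1.93 Å at the transition state. The forecast of 1.95 Å for C5-N1 came out 0.02 Å too long, which counts as a hit. For scale I note where this bond ends up, with C5-N1 measuring 1.48 Å at the product end of the path.

Next the breaking bond. It starts with C5-N7 measuring 1.47 Å at the reactant end of the path. At the top of the path I find C5-N7 measuring 2.14 Å at the transition state. On this second distance, the forecast of 2.10 Å for C5-N7 came out 0.04 Å too short, which counts as a hit.

Lengths are one way to look. Bond orders are another. A word on terms: by bond order is meant the Wiberg bond order in the IAO basis, by charge the IAO charge, at B3LYP-D3(BJ)/def2-SVP. The saddle point shows a bond order of 0.39 for C5-N1 at the transition state and a bond order of 0.34 for C5-N7. How far along is each bond? C5-N1 stands at 43% of its change in bond order. C5-N7 stands at 67% of its change in bond order. At the transition state, C5-N7 is further along than C5-N1. The calculation also assigns a synchronicity of 0.78 at the transition state. And the path itself: the path has a single stage.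

Where does that place the saddle point between the two ends? I need the average. The two forming and breaking bonds have made 55% of their change in bond order on average at the transition state. As for the position, the blind forecast that the transition state would be late does not hold: the transition state is central.

A look at the charges, each atom against itself. N7 carries -0.14 e on N7 at the reactant end of the path and then -0.36 e on N7 at the transition state. For N1 I read 0.07 e on N1 at the reactant end of the path and 0.13 e on N1 at the transition state. I leave those side by side and move on.

Energy is what remains. The convention comes before anything else: energies are given in electronic energy at M06-2X/def2-TZVP//B3LYP-D3(BJ)/def2-SVP in the gas phase, unless something else is named, and a barrier is counted from the minimum at the reactant end of the path. The two ends of the path are separated by a 30.3 kcal/mol reaction energy in electronic energy between the minima at the two ends of the path at M06-2X/def2-TZVP//B3LYP-D3(BJ)/def2-SVP in the gas phase. Then the height of the top. I check the other functionals on the way. One gives an 83.4 kcal/mol barrier in electronic energy above the minimum at the reactant end of the path at B3LYP-D3(BJ)/def2-SVP in the gas phase. Another gives an 84.6 kcal/mol barrier in electronic energy above the minimum at the reactant end of the path at ωB97M-V/def2-TZVP//B3LYP-D3(BJ)/def2-SVP in the gas phase. The value I keep is an 86.6 kcal/mol barrier in electronic energy above the minimum at the reactant end of the path at M06-2X/def2-TZVP//B3LYP-D3(BJ)/def2-SVP in the gas phase. The blind forecast of 50.0 kcal/mol for the barrier in electronic energy above the minimum at the reactant end of the path at M06-2X/def2-TZVP//B3LYP-D3(BJ)/def2-SVP in the gas phase came out 36.6 kcal/mol too low.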